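Look at what sits on the reacting atoms in `CCC[C:3]#[N+:7][S-:6].C1CC1[CH:1]=[CH2:9]>>CCC[C:3]1=[N:7][S:6][C@@H:1](C2CC2)[CH2:9]1`. C3 carries a propyl chain and nothing else besides its link to N7. N7 stands between C3 and S6 and holds the formal plus charge, while S6 is bonded to N7 alone and holds the formal minus charge. On the other partner, C1 carries the cyclopropyl group and one hydrogen, and its neighbour C9 is a plain methylene end with two hydrogens.

The step drawn here, read from left to right, is a 1,3-dipolar cycloaddition of a nitrile sulfide to an alkene.

Reading the two sides against each other, two bonds form. C3-C9 is a new bond between the carbon with the propyl chain and the methylene end. S6-C1 is a new bond between the sulfur and the carbon with the cyclopropyl group. C9-C1 drops to a single bond. C3-N7 is drawn triple on the left side and double on the right. The product as drawn has a five-membered ring holding one sulfur, one nitrogen and three carbons, with the propyl chain and the cyclopropyl group as its substituents.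

The drawings leave open how high the path climbs and where the bonds stand along it. What follows is electronic energy at B3LYP-D3(BJ)/def2-SVP in the gas phase wherever nothing else is named, with each barrier counted from the complex of the two partners. By bond order is meant the Wiberg bond order in the IAO basis, by charge the IAO charge.

Look at C3-C9 and S6-C1: 1% into the stretch of the path in which the bonds change, the electronic energy at B3LYP-D3(BJ)/def2-SVP in the gas phase stands at 8.3 kcal/mol above the complex of the two partners; C3-C9 is 2.65 Å long (bond order 0.05), S6-C1 is 3.16 Å long (0.05).

Where does the transition state lie? The transition state comes at 31% of the stretch of the path in which the bonds change.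

How do C3-C9 and S6-C1 stand at that point on the path? 31% into the stretch of the path in which the bonds change, the electronic energy at B3LYP-D3(BJ)/def2-SVP in the gas phase stands at 13.3 kcal/mol above the complex of the two partners; C3-C9 is 2.18 Å long (bond order 0.31), S6-C1 is 2.90 Å long (0.22).

How does the transition state rank by the progress of its bonds? Judged by how far the bond changes have come, the transition state is early.

How high is the barrier? The calculation gives a barrier in electronic energy above the complex of the two partners at B3LYP-D3(BJ)/def2-SVP in the gas phase that comes to 13.3 kcal/mol. Right beside it stands a barrier in electronic energy above the complex of the two partners at ωB97M-V/def2-TZVP//B3LYP-D3(BJ)/def2-SVP in the gas phase that comes to 17.0 kcal/mol.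

How many stages does the path run through? The path has a single stage.

Now take C3-C9 and S6-C1 once more: 98% into the stretch of the path in which the bonds change, the electronic energy at B3LYP-D3(BJ)/def2-SVP in the gas phase stands at 25.1 kcal/mol below the complex of the two partners; C3-C9 is 1.53 Å long (bond order 0.98), S6-C1 is 2.11 Å long (0.85). At 98% of that stretch the path is not yet at its end: the energy there lies 9.5 kcal/mol above the minimum at the product end of the path. In the calculation the step has a -34.6 kcal/mol reaction energy in electronic energy between the minima at the two ends of the path at B3LYP-D3(BJ)/def2-SVP in the gas phase. This step's reaction energy is better taken from ωB97M-V/def2-TZVP, which on the same geometries gives -42.9 kcal/mol.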